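The forecaster thought at once of a dipole adding across an alkene to close a five-membered ring. The drawn structures show what has to happen: `[CH2:2]=[N+:8]=[N-:1].CC(=O)N(C)[C:9](C)=[CH2:4]>>CC(=O)N(C)[C@@:9]1(C)[N:1]=[N:8][CH2:2][CH2:4]1`. C2-C4 forms and N1-C9 forms, and the product `CC(=O)N(C)[C@:9]1(C)[CH2:4][CH2:2][N:8]=[N:1]1` carries both the methyl group and the amide nitrogen on C9. To fix the names, partner A is `[CH2:2]=[N+:8]=[N-:1]`, which bears N1, C2 and N8, and partner B is `[CH2:4]=[C:9](C)N(C)C(C)=O`, which bears C4 and C9.

The forecaster reasoned that the amide nitrogen on C9 would push electron density of the double bond toward C4. It reasoned that C9 would in turn take on cationic character supported by the nitrogen lone pair. The diazo carbon C2 was thought to be the end of the dipole readiest to accept density from C4. The forecaster expected the approach of N1 to C9 to be hampered by the methyl group and the acetamido group on that carbon, whereas C2 and C4 should meet as two bare methylene ends. The forecaster concluded that the two new contacts would differ clearly in length at the saddle point, and that the carbon-carbon contact would be the tighter one. On the barrier, the forecaster argued that the acyl group should damp the donor strength of the nitrogen, so that the mismatch in electron demand with the dipole would be only moderate. It expected extra cost from the substituted C9 and from the bending of the diazo unit. As for position along the path, the forecaster judged that long forming bonds would be balanced by noticeable pyramidalisation, and it guessed a central transition state.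

Geometry comes first in the calculation. The path runs in one stage, and the reacting atoms form a ring of five atoms at the saddle point. The optimised saddle point has a C2-C4 distance of 2.18 Å at the transition state, against a C2-C4 distance of 1.53 Å at the product end of the path. On this carbon-carbon contact, the blind forecast of 2.20 Å for C2-C4 at the transition state came out 0.02 Å too long, which counts as a hit. The other contact appears with an N1-C9 distance of 2.39 Å, set beside an N1-C9 distance of 1.52 Å at the product end of the path. The blind forecast of 2.55 Å for N1-C9 at the transition state came out 0.16 Å too long.

The energies need a convention: barriers are counted from the complex of the two partners; unless something else is named they are given in electronic energy, in the gas phase, at ωB97M-V/def2-TZVP//B3LYP-D3(BJ)/def2-SVP. A split of the climb into parts at the geometry level shows what each molecule pays to reach its saddle-point shape: the electronic distortion energy of partner B at B3LYP-D3(BJ)/def2-SVP in the gas phase, 12.3 kcal/mol, is smaller than that of partner A, 18.0 kcal/mol. Against these costs stands an electronic interaction energy of -16.4 kcal/mol between the two distorted partners at the transition state at B3LYP-D3(BJ)/def2-SVP in the gas phase. The frontier orbitals of the two molecules give the two possible pairings, and the gap from the HOMO of partner A to the LUMO of partner B at B3LYP-D3(BJ)/def2-SVP, 6.3 eV, is larger than the gap from the HOMO of partner B to the LUMO of partner A at B3LYP-D3(BJ)/def2-SVP, 4.6 eV. For the dependence on the functional, on the geometries optimised at B3LYP-D3(BJ)/def2-SVP, the saddle point's and those of the minima on both sides, the barrier in electronic energy above the complex of the two partners in the gas phase comes to 19.4 kcal/mol at B3LYP-D3(BJ)/def2-SVP, 20.0 kcal/mol at M06-2X/6-311+G(d,p), 21.8 kcal/mol at ωB97X-D/def2-SVP, 22.9 kcal/mol at ωB97X-D/def2-TZVP and 21.0 kcal/mol at ωB97M-V/def2-TZVP. The reference value of this discussion is a 21.0 kcal/mol barrier in electronic energy above the complex of the two partners at ωB97M-V/def2-TZVP//B3LYP-D3(BJ)/def2-SVP in the gas phase. For that quantity, the blind forecast of 19.0 kcal/mol for the barrier in electronic energy above the complex of the two partners at ωB97M-V/def2-TZVP//B3LYP-D3(BJ)/def2-SVP in the gas phase came out 2.0 kcal/mol too low, which counts as a hit. The ring closure ends with a reaction energy in electronic energy between the minima at the two ends of the path at ωB97M-V/def2-TZVP//B3LYP-D3(BJ)/def2-SVP in the gas phase that comes to -35.0 kcal/mol.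

What remains is how far the bonding has moved at the saddle point. Here by bond order is meant the Wiberg bond order in the IAO basis, by charge the IAO charge, at B3LYP-D3(BJ)/def2-SVP. In that measure C2-C4 stands at 38% of its change in bond order at the transition state, and N1-C9 stands at 26% of its change in bond order. The bonds already present in the two molecules show a bond order of 1.55 for C4-C9, a bond order of 1.31 for C2-N8 and a bond order of 2.29 for N8-N1. The flow of charge between the molecules is also available: partner A has given up 0.10 e of charge at the transition state. Over both new bonds, the two forming bonds have made 32% of their change in bond order on average at the transition state. Regarding the position of the saddle point along the path, the blind forecast that the transition state would be central does not hold: the transition state is early.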